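The bonds to be made and broken are read from the labelled reaction: `COc1ccc([C@@H:9](C)[c:2]2[n:1][o:8][c:5](=O)[o:3]2)cc1>>COc1ccc([C@@H:9](C)[N:1]=[C:2]=[O:3])cc1.O=[C:5]=[O:8]`. As drawn, from left to right, this step is a loss of carbon dioxide from a dioxazolone to an isocyanate (the Lossen type).

The reactant `COc1ccc([C@@H:9](C)[c:2]2[n:1][o:8][c:5](=O)[o:3]2)cc1` holds a five-membered ring of C2, N1, O8, C5 and O3. In that ring C2 is bonded to N1 and O3, O8 is bonded to N1 and C5, and C5 is bonded to O3 and carries an exocyclic carbonyl oxygen, which bears no label. Outside the ring, C2 bears C9, a stereocentre with one hydrogen, a methyl group and an aryl ring that has a methoxy group para to C9.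

One bond forms, C9-N1. Three bonds break: C9-C2, N1-O8 and C5-O3. Two further bonds change in order: C2-O3 rises to a double bond, and O8-C5 rises to a double bond. Every labelled ring atom therefore takes part in a bond that changes. The hydrogen, the methyl group and the aryl ring on C9, with its methoxy group, take part in no change of bonding. C9 exchanges a carbon neighbour for a nitrogen neighbour, and in the drawn stereo notation N1 takes the place that C2 holds in the reactant.

In `COc1ccc([C@@H:9](C)[N:1]=[C:2]=[O:3])cc1` the five-membered ring is gone: N1 bears C9 and C2, and C2 bears only N1 and O3, in the linear cumulated unit of an isocyanate. The second product, `O=[C:5]=[O:8]`, holds C5 between O8 and the former carbonyl oxygen.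

In this class one molecule passes through the saddle point; level, geometries and harmonic frequencies: B3LYP-D3(BJ)/def2-SVP, gas phase; both barriers count from the reactant at its lowest located minimum. The energy that vibrations keep at absolute zero, the zero-point energy, differs between starting point and saddle point: that difference is added. In electronic energy 35.9 kcal/mol, with zero-point energy 32.8 kcal/mol: this reaction's correction comes to -3.1 kcal/mol. Four in five of 233 counted reactions of the class show a correction from -3.3 kcal/mol to -3.0 kcal/mol, median -3.2 kcal/mol. For a further reaction of the class: its electronic barrier less 3.2 kcal/mol, margin 0.2 kcal/mol: enough in at least four of five counted reactions. For this reaction the median correction gives 32.7 kcal/mol, the computed barrier 32.8 kcal/mol: a gap of 0.1 kcal/mol, inside the margin.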